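In `COC(=O)[CH-:8][S@+:7](C)[CH2:3][C:1](C(F)(F)F)=[CH2:4]>>COC(=O)[C@H:8]([CH2:4][C:1](C(F)(F)F)=[CH2:3])[S:7]C` the bond to be made is C4-C8 and the bond to be broken is C3-S7. As drawn, from left to right, this step is a [2,3]-sigmatropic rearrangement of an allylic sulfonium or ammonium ylide. The reactant is neutral overall, with a formal negative charge on C8 and a formal positive charge on S7, and these two atoms are bonded to each other. C8 bears one hydrogen and a methyl ester group. S7 bears three carbons, namely C8, a methyl group and the methylene carbon C3, and it is drawn with a defined configuration. C3 is bonded to C1, and C1 bears a trifluoromethyl group and a double bond to the methylene end C4. The reacting atoms thus form a chain of five, running C8, S7, C3, C1, C4, and the two ends of this chain, C8 and C4, are the atoms that become bonded. Within the three carbons C3, C1 and C4, C1-C3 rises to a double bond and C4-C1 drops to a single bond, in the same step as the changes at C4-C8 and C3-S7. The product `[CH2:3]=[C:1]([CH2:4][C@H:8]([S:7]C)C(=O)OC)C(F)(F)F` carries no formal charges. New in it are the bond between C8 and C4 and the double bond between C1 and C3, which leaves C3 as the methylene end. S7 is now a neutral sulfur bearing two carbons, the methyl group and C8. C8 now bears four different groups, namely hydrogen, the ester group, the methylthio group and the methylene carbon C4, and it is drawn with a defined configuration. Both barriers count from the reactant at its lowest located minimum, at B3LYP-D3(BJ)/def2-SVP in the gas phase, with geometries and harmonic frequencies of that level; in this class one molecule passes through the saddle point. Added here is the change in zero-point energy, the energy that a molecule's vibrations keep even at absolute zero. A correction of -0.9 kcal/mol leads from 6.5 kcal/mol in electronic energy to 5.6 kcal/mol with zero-point energy. 31 reactions of the class are counted: their median correction is -0.8 kcal/mol, and four of five run from -1.2 kcal/mol to -0.5 kcal/mol. Among these reactions a correction of -0.8 kcal/mol brought the electronic barrier to the one with zero-point energy, within a margin of 0.4 kcal/mol, in at least four cases in five. Here: 6.5 kcal/mol less 0.8 kcal/mol leaves 5.7 kcal/mol, against 5.6 kcal/mol computed: 0.1 kcal/mol apart, inside the margin.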